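What sits on the reacting atoms? The reactant is `C/C=[C:9](/N)[C:5](C)(O)[C-:6]=[NH2+:7]`. C5 is a saturated carbon with four partners: a methyl group, a hydroxyl group, the alkenyl carbon C9 and C6. C9 itself bears an amino group and is doubly bonded to the carbon of a propenyl end. C6 has only two neighbours, C5 and N7, and is drawn with a formal negative charge beside the formally positive N7.

Which bonds must change? The product is `C/C=[C:9](N)\[C:6]([NH2:7])=[C:5](/C)O`, one neutral molecule. C5-C9 breaks and C6-C9 forms, so the alkenyl group stands on the neighbouring carbon. C6-C5 rises to a double bond, and C6-N7 drops to a single bond. The three atoms C5, C6 and C9 make up a three-membered ring at the saddle point.

What would one expect from the structures alone? The forecaster reasoned that C6 is a carbene-like centre, steadied by the lone pair of N7 but wanting a third bond. It reasoned that an alkenyl carbon could bridge C5 and C6 with its pi system, and that the amino group on C9 should help it reach toward C6. The hydroxyl group on C5 was expected to support the positive character that would develop there as the old bond loosens. The forecaster thought that the nitrogen's support of C6 would keep the climb from vanishing. The forecaster judged that the product, neutral and conjugated, should make the step release much energy, so the bridged geometry was expected to come early. It reasoned that the old bond would be stretched while the new bond would still be long, so the breaking bond was expected to be the further along.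

How long are the two bonds of the bridge? In the calculation, C5-C9 at the transition state, 1.85 Å, is longer than C6-C9, 1.79 Å. On the new bond: the blind forecast of 2.12 Å for C6-C9 at the transition state came out 0.33 Å too long. On the old bond: the forecast of 1.92 Å for C5-C9 came out 0.07 Å too long, which counts as a hit.

How far has each bond come? A word on terms: by bond order is meant the Wiberg bond order in the IAO basis, by charge the IAO charge, at B3LYP-D3(BJ)/def2-SVP on the data set's geometries. The calculation gives C6-C9 with a bond order of 0.55 at the transition state and C5-C9 with a bond order of 0.50. On the share of each change: C6-C9 has made 54% of its change in bond order, and C5-C9 has made 47% of its change in bond order. On the two changing bonds: the blind forecast that C5-C9 would be further along than C6-C9 at the transition state has the numbers leaning against it: they put C6-C9 ahead, though not by enough on every measure for a firm call. The calculation also gives a synchronicity of 0.94 at the transition state.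

What of the two bonds that only change order? The calculation shows C6-C5 with a bond order of 1.27 at the transition state and C6-N7 with a bond order of 1.27.

Where is the charge in the three-membered ring? The calculation puts C6 with a charge of -0.18 e, C5 with a charge of 0.24 e and C9 with a charge of 0.11 e.

Which side does the saddle point look like? By the calculation, the two forming and breaking bonds have made 51% of their change in bond order on average, and the saddle point is central.

How high is the climb? On the convention: unless something else is named, an energy here is an electronic energy at B3LYP-D3/TZVP in the gas phase, and a barrier is counted from the reactant as the data set optimised it on its own. Bond orders and charges are ours, at B3LYP-D3(BJ)/def2-SVP on the geometries of the RGD1 data set; the energies are that set's own, at B3LYP-D3/TZVP; the set assigned the saddle point to this reaction with a trained classifier, and it reports no path followed from it at a DFT level. The calculation gives a barrier of 27.9 kcal/mol in electronic energy at B3LYP-D3/TZVP in the gas phase (above the reactant as the data set optimised it on its own). On the barrier: the blind forecast of 16.0 kcal/mol for the barrier in electronic energy at B3LYP-D3/TZVP in the gas phase (above the reactant as the data set optimised it on its own) came out 11.9 kcal/mol too low.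

How do the two sides compare? The calculation gives a reaction energy of -35.1 kcal/mol in electronic energy at B3LYP-D3/TZVP in the gas phase (between the molecules of the two sides, each as the data set optimised it on its own). For the way back it gives a reverse barrier of 63.1 kcal/mol in electronic energy at B3LYP-D3/TZVP in the gas phase (above the product as the data set optimised it on its own).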